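`O=[c:3]1[o:9][n:7][c:1](-[c:4]2ccc(-c3cccnc3)s2)[o:6]1`

Start with what sits on the ring. The reactant has a five-membered ring. C1 carries a thiophene through C4, and a pyridine ring sits on the thiophene carbon across the sulfur from C4. C1 is also bonded to O6 and, by a double bond, to N7. O9 links N7 to C3, and C3 is a carbonyl carbon bonded to both O6 and O9.

The step as drawn is `O=[c:3]1[o:9][n:7][c:1](-[c:4]2ccc(-c3cccnc3)s2)[o:6]1>>O=[C:3]=[O:9].c1cncc(-c2cc[c:4]([N:7]=[C:1]=[O:6])s2)c1`.

The step drawn here, read from left to right, is a loss of carbon dioxide from a dioxazolone to an isocyanate (the Lossen type).

Four bonds are drawn as changing: C4-N7 forms, and C4-C1, N7-O9 and C3-O6 break. C3 leaves with O9 and its carbonyl oxygen as carbon dioxide, and the thiophene ends up on N7, with C1 and O6 as the isocyanate group.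

From these structures alone, one would expect the ring to give way at its weakest spot. The forecaster reasoned that the weakest link would be N7-O9 with its two electronegative atoms. The forecaster expected the path to open with N7-O9 stretching and carbon dioxide starting to leave. It expected C4 to slide from C1 to N7 only then. The forecaster expected C4-C1 to break only once C4-N7 was forming. The forecaster pictured a single transition state in a central position. It pictured two stages passing through that one saddle. The forecaster reasoned that the thiophene would be a good migrating group, and it guessed the barrier from that.

Now to the calculation. What follows is electronic energy at B3LYP-D3(BJ)/def2-SVP in the gas phase, with each barrier counted from the minimum at the reactant end of the path, wherever nothing else is named. Bond orders are Wiberg bond orders in the IAO basis and charges are IAO charges.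

Look at the gap between C4 and N7, and at the two ring bonds N7-O9 and C3-O6: once 2% of the stretch of the path in which the bonds change lies behind, the electronic energy at B3LYP-D3(BJ)/def2-SVP in the gas phase has come to 11.0 kcal/mol above the minimum at the reactant end of the path; C4-N7 measures 2.36 Å (bond order 0.02), C4-C1 measures 1.48 Å (1.03), N7-O9 measures 1.47 Å (0.94), C3-O6 measures 1.51 Å (0.83).

Where does the transition state lie? The transition state comes at 33% of the stretch of the path in which the bonds change. The blind forecast that the transition state would be central holds: judged by how far the bond changes have come at the transition state, 44% on average (under 40% early, over 60% late), the transition state is central; the per cent of the stretch says where it lies on the way, which is another measure.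

How high is that transition state? The calculation gives a barrier of 43.5 kcal/mol at ωB97M-V/def2-TZVP//B3LYP-D3(BJ)/def2-SVP in the gas phase, in electronic energy, above the minimum at the reactant end of the path. On the path itself the figure is a barrier of 39.8 kcal/mol at B3LYP-D3(BJ)/def2-SVP in the gas phase, in electronic energy, above the minimum at the reactant end of the path. The blind forecast of 31.0 kcal/mol for the barrier in electronic energy above the minimum at the reactant end of the path at B3LYP-D3(BJ)/def2-SVP in the gas phase turned out 8.8 kcal/mol too low.

Do the bonds change together or one after the other? C3-O6 is half changed at 19% of the stretch of the path in which the bonds change, and N7-O9 is half changed at 26% of that stretch. C4-N7 is half changed at 57% of that stretch, and C4-C1 is half changed at 66% of that stretch. Along the path C4-N7 lags behind C3-O6. As for the sequence of the bonds, the blind forecast that N7-O9 would change before C4-C1 along the path holds: along the path N7-O9 changes before C4-C1. The forecast that the path would run in two stages does not hold: along the path the bonds change in one stage.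

Now read C4-N7 and C4-C1 again: once 50% of the stretch of the path in which the bonds change lies behind, the electronic energy at B3LYP-D3(BJ)/def2-SVP in the gas phase has come to 32.3 kcal/mol above the minimum at the reactant end of the path; C4-N7 measures 1.89 Å (bond order 0.45), C4-C1 measures 1.53 Å (0.77), N7-O9 measures 2.23 Å (0.08), C3-O6 measures 2.28 Å (0.08).

At 50% of that stretch the path is not yet at its end: the energy there lies 75.4 kcal/mol above the minimum at the product end of the path. The step as a whole comes out with a -43.1 kcal/mol reaction energy at B3LYP-D3(BJ)/def2-SVP in the gas phase, in electronic energy, between the minima at the two ends of the path.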